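What do the drawn structures say before any energy is asked for? The azide `C=CC[N:6]=[N+:9]=[N-:8]` carries an allyl group on N6, with N9 in the middle and N8 at the open end. The cyclopropene `C[C:1]1=[CH:3]C1` has a methyl group on C1 and a hydrogen on C3, both atoms inside a ring of three carbons. In the product `C=CC[N:6]1[N:9]=[N:8][C@:1]2(C)C[C@H:3]12` N6-C3 forms and N8-C1 forms, so a triazoline ring is fused onto the carbocycle. At the transition state the reacting atoms form a ring of five.

What would one expect from this alone? The forecaster reasoned that the ring double bond is high in energy. It reasoned that the ring carbons need little extra pyramidalization to reach the saddle point, so the barrier should lie below that of an ordinary alkene. The forecaster thought the methyl group changes little and pictured the allyl group as a spectator. The release in the product was expected to push the reaction energy further down, though the forecaster thought that the fused bicycle takes some of it back.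

Which number is meant by the barrier? A convention has to come before any value: unless something else is named, an energy here is an electronic energy at ωB97M-V/def2-TZVP on geometries from B3LYP-D3(BJ)/def2-SVP in the gas phase, and a barrier is counted from the separated molecules. For the climb to the saddle point the calculation finds a 15.8 kcal/mol barrier in electronic energy above the separated molecules at ωB97M-V/def2-TZVP//B3LYP-D3(BJ)/def2-SVP in the gas phase. The blind forecast of 13.0 kcal/mol for the barrier in electronic energy above the separated molecules at ωB97M-V/def2-TZVP//B3LYP-D3(BJ)/def2-SVP in the gas phase lies 2.8 kcal/mol under the calculated value. The whole step comes out with a reaction energy of -55.6 kcal/mol in electronic energy between the separate, relaxed molecules of the two sides at ωB97M-V/def2-TZVP//B3LYP-D3(BJ)/def2-SVP in the gas phase. On the energy of the reaction, the blind forecast of -50.0 kcal/mol for the reaction energy in electronic energy between the separate, relaxed molecules of the two sides at ωB97M-V/def2-TZVP//B3LYP-D3(BJ)/def2-SVP in the gas phase lies 5.6 kcal/mol over the calculated value.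

What happens when the kind of energy is changed? As for vibrations at rest, going from electronic energy to electronic energy with zero-point energy at B3LYP-D3(BJ)/def2-SVP in the gas phase moves the barrier, counted from the separated molecules, by 0.8 kcal/mol, which counts as about the same. Next in line, going from electronic energy to enthalpy at B3LYP-D3(BJ)/def2-SVP in the gas phase moves the barrier, counted from the separated molecules, by 0.3 kcal/mol, which counts as about the same. The free energy is another matter: going from electronic energy to free energy (harmonic, 1 atm) at B3LYP-D3(BJ)/def2-SVP in the gas phase raises the barrier, counted from the separated molecules, by 13.1 kcal/mol. With the low modes treated after Grimme, the same saddle point stands for a 29.5 kcal/mol barrier in free energy (low modes after Grimme, 1 atm) above the separated molecules at ωB97M-V/def2-TZVP//B3LYP-D3(BJ)/def2-SVP in the gas phase. The standard state of a free energy fixes the concentration or pressure at which every species is counted, and for dissolved species the usual choice is one mole per litre. On that choice the optimised structures yield a 27.6 kcal/mol barrier in free energy (low modes after Grimme, 1 M) above the separated molecules at ωB97M-V/def2-TZVP//B3LYP-D3(BJ)/def2-SVP in the gas phase.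

From where is the count taken? Starting at the complex, the electronic climb is an 18.9 kcal/mol barrier in electronic energy above the complex of the two partners at ωB97M-V/def2-TZVP//B3LYP-D3(BJ)/def2-SVP in the gas phase. In free energy that starting point leaves a 20.9 kcal/mol barrier in free energy (low modes after Grimme, 1 atm) above the complex of the two partners at ωB97M-V/def2-TZVP//B3LYP-D3(BJ)/def2-SVP in the gas phase. At the level of the geometries, counted from the complex of the two partners the barrier in electronic energy at B3LYP-D3(BJ)/def2-SVP in the gas phase is 4.7 kcal/mol higher than counted from the separated molecules. One caution: in a basis of this size each partner borrows the other's basis functions once the two are close, which lowers the complex and the transition state by a few kcal/mol against the separated molecules (basis-set superposition).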